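Which groups sit on the reacting atoms? In the diene `[CH2:6]=[CH:7]/[CH:9]=[CH:2]/Br` the bromine stands on C2, while the other terminus, C6, is a plain methylene end. In the dienophile `[CH2:8]=[C:3](C)C(C)=O` the carbon C3 bears both a methyl group and an acetyl group, and C8 is a methylene end.

Which bonds must change? C6-C3 forms and C2-C8 forms. C7-C9 rises to a double bond, and C6-C7, C9-C2 and C3-C8 each drop to a single bond. The product `CC(=O)[C@]1(C)CC=C[C@@H](Br)C1` is a cyclohexene with a quaternary carbon. At the transition state the reacting atoms form a ring of six atoms, in the exo shape, with the acetyl carbonyl group s-cis to the C3-C8 double bond.

How high would one put the climb from the structures alone? The forecaster reasoned that neither partner is strongly activated. It reasoned that the two groups on C3 and the halogen on C2 should make the approach harder. The forecaster thought that the exo, s-cis arrangement would add to the cost. For the reaction energy it reasoned that two pi bonds are traded for two sigma bonds, so the step should release much energy, though it expected the quaternary centre to temper this.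

A convention comes before any energy: energies are given in electronic energy at ωB97M-V/def2-TZVP//B3LYP-D3(BJ)/def2-SVP in the gas phase, unless something else is named, and a barrier is counted from the separated molecules. The saddle point then stands at a barrier of 19.4 kcal/mol in electronic energy above the separated molecules at ωB97M-V/def2-TZVP//B3LYP-D3(BJ)/def2-SVP in the gas phase. On the height of the climb, the blind forecast of 25.0 kcal/mol for the barrier in electronic energy above the separated molecules at ωB97M-V/def2-TZVP//B3LYP-D3(BJ)/def2-SVP in the gas phase was 5.6 kcal/mol too high. Product against reactants comes out as a -46.5 kcal/mol reaction energy in electronic energy between the separate, relaxed molecules of the two sides at ωB97M-V/def2-TZVP//B3LYP-D3(BJ)/def2-SVP in the gas phase. The blind forecast of -36.0 kcal/mol for the reaction energy in electronic energy between the separate, relaxed molecules of the two sides at ωB97M-V/def2-TZVP//B3LYP-D3(BJ)/def2-SVP in the gas phase was 10.5 kcal/mol too high.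

What does the kind of energy do to the same saddle point? With vibrations included, going from electronic energy to electronic energy with zero-point energy at B3LYP-D3(BJ)/def2-SVP in the gas phase raises the barrier, counted from the separated molecules, by 1.8 kcal/mol. Next, going from electronic energy to enthalpy at B3LYP-D3(BJ)/def2-SVP in the gas phase moves the barrier, counted from the separated molecules, by 0.9 kcal/mol, which counts as about the same. The harmonic free energy yields a barrier of 34.6 kcal/mol in free energy (harmonic, 1 atm) above the separated molecules at ωB97M-V/def2-TZVP//B3LYP-D3(BJ)/def2-SVP in the gas phase.

What is the treatment of low modes after Grimme? Each vibration's entropy is placed between that of a harmonic oscillator and that of a free rotor, the softer the vibration the closer to the rotor, while zero-point energy and enthalpy stay harmonic. With it the calculation has a barrier of 35.1 kcal/mol in free energy (low modes after Grimme, 1 atm) above the separated molecules at ωB97M-V/def2-TZVP//B3LYP-D3(BJ)/def2-SVP in the gas phase. With the other standard state one arrives at a barrier of 33.2 kcal/mol in free energy (low modes after Grimme, 1 M) above the separated molecules at ωB97M-V/def2-TZVP//B3LYP-D3(BJ)/def2-SVP in the gas phase.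

What do other levels make of the same geometries? Side by side, with the saddle point and the minima on both sides kept as optimised at B3LYP-D3(BJ)/def2-SVP, the barrier in electronic energy above the separated molecules in the gas phase comes to 12.9 kcal/mol at B3LYP-D3(BJ)/def2-SVP, 16.6 kcal/mol at B3LYP-D3(BJ)/def2-TZVP, 15.4 kcal/mol at M06-2X/6-31G(d), 20.6 kcal/mol at ωB97X-D/def2-TZVP and 19.4 kcal/mol at ωB97M-V/def2-TZVP.

What does a continuum around the molecules do? For toluene, going from the gas phase to the SMD (solvation model based on density) continuum model of toluene at B3LYP-D3(BJ)/def2-SVP, in electronic energy, moves the barrier, counted from the separated molecules, by 0.6 kcal/mol, which counts as about the same. For acetonitrile, going from the gas phase to the SMD (solvation model based on density) continuum model of acetonitrile at B3LYP-D3(BJ)/def2-SVP, in electronic energy, moves the barrier, counted from the separated molecules, by 0.5 kcal/mol, which counts as about the same.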